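`C[CH:6](C)/[CH:8]=[CH:2]\N.[H]/[N:9]=[N:5]/[H]`

Let us look at what sits on the board. C6 carries two methyl groups and the hydrogen H6, and it is joined to C8. C8 is double-bonded to C2, and C2 bears an amino group. The other molecule is two nitrogens, N5 and N9, joined by a double bond, each with one hydrogen of its own. The step as drawn is `C[CH:6](C)/[CH:8]=[CH:2]\N.[H]/[N:9]=[N:5]/[H]>>C[C:6](C)=[CH:8][CH:2](N)[NH:5][NH2:9]`. Reading across the arrow, we see that C2-N5 is a new bond, N9-H6 is a new bond and C6-H6 breaks. C6-C8 rises to a double bond, C2-C8 drops to a single bond and N5-N9 drops to a single bond. H6, C6, C8, C2, N5 and N9 make up a ring of six atoms at the transition state.

From these structures the forecaster reasoned that this would be an ene reaction in one cyclic event. The forecaster argued that nothing in the list of bonds demanded an intermediate, so it expected a path in one stage. The forecaster reasoned that the C6-H6 bond on its tertiary carbon would be weak and that the new C6-C8 double bond would be well stabilised. It also reasoned that C2 would be the less nucleophilic end of the enamine, and that the nitrogen partner would be a weak enophile. It concluded that the barrier would be that of an unactivated thermal ene reaction. The forecaster thought that attack of N5 on C2 would be the more demanding act. It expected C2-N5 to change before N9-H6, with H6 completing its move on the far side of the transition state. It expected the transition state to sit midway between the two ends, since a weak bond would break as a comparably weak one formed.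

Now we walk along the path from the reactant end. For the energies, barriers are counted from the complex of the two partners; unless something else is named they are given in electronic energy, in the gas phase, at B3LYP-D3(BJ)/def2-SVP. For the bonds, the bond orders are of Wiberg's kind, in the IAO basis. We watch N9-H6, C2-N5 and C6-H6 in the calculation: 2% into the stretch of the path in which the bonds change, the electronic energy at B3LYP-D3(BJ)/def2-SVP in the gas phase stands at 9.7 kcal/mol above the complex of the two partners; N9-H6 is 1.95 Å long (bond order 0.06), C2-N5 is 2.84 Å long (0.02), C6-H6 is 1.11 Å long (0.85).

Where does the transition state lie? The transition state lies at 50% of the stretch of the path in which the bonds change. How high is the climb? The calculation gives a 31.5 kcal/mol barrier in electronic energy above the complex of the two partners at B3LYP-D3(BJ)/def2-SVP in the gas phase. Beside it stands a 41.5 kcal/mol barrier in electronic energy above the complex of the two partners at ωB97M-V/def2-TZVP//B3LYP-D3(BJ)/def2-SVP in the gas phase. The blind forecast of 28.0 kcal/mol for the barrier in electronic energy above the complex of the two partners at B3LYP-D3(BJ)/def2-SVP in the gas phase was 3.5 kcal/mol too low. On the place of the saddle point, the blind forecast that the transition state would be central holds: judged by how far the bond changes have come, the transition state is central.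

Do the bonds change together or one after the other? Along the path C6-H6 and N9-H6 change together, and along the path C2-N5 lags behind C6-H6. In numbers, N9-H6 is half changed at 47% of the stretch of the path in which the bonds change, and C2-N5 is half changed at 71% of that stretch. As to the sequence, the blind forecast that C2-N5 would change before N9-H6 along the path does not hold: along the path N9-H6 changes before C2-N5. The forecast that the path would run in one stage holds: the path runs in one stage.

We turn again to N9-H6, C2-N5 and C6-H6: 75% into the stretch of the path in which the bonds change, the electronic energy at B3LYP-D3(BJ)/def2-SVP in the gas phase stands at 23.3 kcal/mol above the complex of the two partners; N9-H6 is 1.04 Å long (bond order 0.86), C2-N5 is 2.07 Å long (0.54), C6-H6 is 2.03 Å long (0.04). At 75% of that stretch the path is not yet at its end: the energy there lies 33.0 kcal/mol above the minimum at the product end of the path. For the step as a whole we have a reaction energy in electronic energy between the minima at the two ends of the path at B3LYP-D3(BJ)/def2-SVP in the gas phase that comes to -9.7 kcal/mol.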